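I start from the drawing: `c1cc([S@@:3]([S:4][CH3:2])=[O:6])ccn1>>[CH2:2]=[S:4].c1cc([S:3][OH:6])ccn1`.

The forecaster thought of O6 reaching over to pick up H2 from C2 while S4-S3 let go.

The step drawn here, read from left to right, is a syn elimination of a thiosulfinate over five centres, giving a thiocarbonyl compound and a sulfenic acid.

Now I read the drawing for myself and fix the atoms. S3 carries the pyridine ring, O6 and S4. S4 carries the methyl carbon C2. H2 is one of the hydrogens on C2. Three bonds are at stake: H2-O6 forms, H2-C2 breaks, S4-S3 breaks. C2-S4 gains double-bond character, and S3-O6 drops from a double to a single bond. One product holds just C2 and S4: `[CH2:2]=[S:4]`. The other holds the ring, S3, O6 and H2: `OSc1ccncc1`.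

Next I go through the forecaster's reasoning on the height of the climb. It reasoned that the methyl hydrogens were only weakly acidic and that moving H2 would cost real energy. The forecaster argued that S4-S3 was long and weak next to a carbon-sulfur bond. It thought that S4 should cope well with developing negative character. The forecaster judged that the pyridine ring would leave O6 a slightly weaker base. It weighed these effects against each other and committed to one figure for the barrier.

The forecaster then turned to the saddle point. It expected H2 to stand between C2 and O6, with H2-O6 still stretched. It expected S4-S3 to have lengthened clearly from its starting value. The forecaster reasoned that breaking and forming should both be partly advanced, with neither near completion. It concluded that the transition state should stand in the middle of the path.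

Now the calculation, one question at a time. What kind of path is it? The path runs in one stage.

I take the sulfur-sulfur bond now. The optimised structure has S4-S3 measuring 2.20 Å at the reactant end of the path, and the saddle point has S4-S3 measuring 2.60 Å at the transition state. The forecast of 2.60 Å for S4-S3 came out exactly right, which counts as a hit.

Now the hydrogen in transit, carbon side. I read H2-C2 measuring 1.10 Å at the reactant end of the path, and then H2-C2 measuring 1.40 Å at the transition state.

The oxygen side comes next. The saddle point has H2-O6 measuring 1.21 Å. The forecast of 1.35 Å for H2-O6 came out 0.14 Å too long. For scale, the path ends with H2-O6 measuring 0.99 Å at the product end of the path.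

One angle completes the geometry. The saddle point carries an angle H2-C2-S4-S3 of 3° at the transition state.

I want bond orders now. By bond order is meant the Wiberg bond order in the IAO basis, by charge the IAO charge, at B3LYP-D3(BJ)/def2-SVP. The saddle point holds H2-O6 with a bond order of 0.47 at the transition state, H2-C2 with a bond order of 0.42 and S4-S3 with a bond order of 0.39. The bond order of H2-C2 at the transition state, 0.42, and that of S4-S3, 0.39, are about the same. The next bond on my list carries C2-S4 with a bond order of 1.42 at the transition state.

How far has each bond come? H2-O6 stands at 57% of its change in bond order. H2-C2 stands at 59% of its change in bond order. S4-S3 stands at 56% of its change in bond order. The three forming and breaking bonds have made 57% of their change in bond order on average. At the transition state, H2-O6, H2-C2 and S4-S3 are about equally far along. Along the path H2-C2 and H2-O6 change together.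

Where on the path does the saddle stand? The blind forecast that the transition state would be central holds: the transition state is central.

I check the charges on three atoms, each at both points. The migrating atom goes from a charge of 0.16 e on H2 at the reactant end of the path to a charge of 0.25 e on H2 at the transition state. The oxygen goes from a charge of -0.81 e on O6 at the reactant end of the path to a charge of -0.64 e on O6 at the transition state. The ring-bearing sulfur goes from a charge of 0.97 e on S3 at the reactant end of the path to a charge of 0.71 e on S3 at the transition state.

That leaves the energy. The level is ωB97M-V/def2-TZVP//B3LYP-D3(BJ)/def2-SVP in the gas phase, the energies are given in electronic energy and a barrier is counted from the minimum at the reactant end of the path, unless something else is named. For the whole step I have a reaction energy that comes to 21.1 kcal/mol between the minima at the two ends of the path, in electronic energy at ωB97M-V/def2-TZVP//B3LYP-D3(BJ)/def2-SVP in the gas phase.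

Now the climb itself. With the saddle point and the minima on both sides kept as optimised at B3LYP-D3(BJ)/def2-SVP, the barrier in electronic energy above the minimum at the reactant end of the path in the gas phase comes to 17.7 kcal/mol at B3LYP-D3(BJ)/def2-SVP, 21.9 kcal/mol at M06-2X/6-311+G(d,p), 23.1 kcal/mol at M06-2X/6-31G(d), 21.1 kcal/mol at ωB97X-D/def2-SVP and 29.4 kcal/mol at ωB97M-V/def2-TZVP. The blind forecast of 30.0 kcal/mol for the barrier in electronic energy above the minimum at the reactant end of the path at ωB97M-V/def2-TZVP//B3LYP-D3(BJ)/def2-SVP in the gas phase came out 0.6 kcal/mol too high, which counts as a hit.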